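In the reactant `C=[C:9](C)[N:5](N)[N:2]=[O:7]` the carbon C9 belongs to an isopropenyl group: it carries a methyl group and a terminal methylene group by a double bond, and its third bond goes to N5. N5 bears an amino group and is bonded to N2, the nitrogen of the nitroso group, which is drawn with a double bond to O7. In the product `C=[C:9](C)/[N+:2]([O-:7])=[N:5]\N` the isopropenyl group sits on N2, which is drawn with a positive formal charge, O7 is drawn as an oxide with a negative formal charge, and N2 and N5 are joined by a double bond. Between the two drawings C9-N2 forms and N5-C9 breaks. N2 and N5 are neighbours, so the three reacting atoms C9, N5 and N2 make up a three-membered ring at the transition state.

From the structures alone the forecaster reasoned that the carbon has to bridge the nitrogen-nitrogen bond, with one partial bond to each nitrogen. It reasoned that a bridging carbon overlaps poorly with both nitrogens at once, and that the lone pair and the nitroso pi system would have to reorganise in the same motion. The barrier was therefore expected to be high. The forecaster thought that the vinylic carbon and the amino group on N5 would ease it somewhat, and that O7 would readily take up negative charge. The forecaster assumed that the product should lie below the reactant, so that the breaking bond should have lost a greater share of its order than the forming bond has won. Both partial bonds were expected to be long, with the forming one a little longer than the breaking one.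

How long are the two partial bonds of the ring? The calculation gives a saddle point in which N5-C9 at the transition state, 2.02 Å, is longer than C9-N2, 1.81 Å. On the forming bond: the blind forecast of 1.98 Å for C9-N2 at the transition state came out 0.17 Å too long. On the breaking bond: the forecast of 1.90 Å for N5-C9 came out 0.12 Å too short, which counts as a hit.

How far has each bond changed in this one picture? A word on the quantities used: the bond orders are of Wiberg's kind, in the IAO basis and the charges are IAO charges, at B3LYP-D3(BJ)/def2-SVP on the data set's geometries. The calculation gives a bond order of 0.49 for C9-N2 at the transition state and a bond order of 0.35 for N5-C9. As shares of the whole change: C9-N2 has made 53% of its change in bond order, and N5-C9 has made 69% of its change in bond order. On the two changing bonds: the blind forecast that N5-C9 would be further along than C9-N2 at the transition state has the numbers leaning in its favour: they put N5-C9 ahead, though not by enough on every measure for a firm call. On where the transition state stands between the two sides: the two forming and breaking bonds have made 61% of their change in bond order on average at the transition state, and the saddle point is late. The nitroso bond takes part as well, and the calculation gives a bond order of 1.49 for N2-O7 at the transition state. The charges on the three ring atoms show how the electrons are spread there: the calculation gives a charge of 0.11 e on N2, a charge of 0.09 e on C9 and a charge of -0.07 e on N5.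

What remains is the height of the saddle point. On the convention of the energies: what follows is electronic energy at B3LYP-D3/TZVP in the gas phase wherever nothing else is named, with each barrier counted from the reactant as the data set optimised it on its own. The RGD1 data set gives the energies, at B3LYP-D3/TZVP; ours, on the set's geometries, are the bond orders and charges, at B3LYP-D3(BJ)/def2-SVP; the set assigned the saddle point to this reaction with a trained classifier, and it reports no path followed from it at a DFT level. For the shift of the isopropenyl group the calculation gives a barrier in electronic energy at B3LYP-D3/TZVP in the gas phase (above the reactant as the data set optimised it on its own) that comes to 66.4 kcal/mol. On the barrier: the blind forecast of 42.0 kcal/mol for the barrier in electronic energy at B3LYP-D3/TZVP in the gas phase (above the reactant as the data set optimised it on its own) came out 24.4 kcal/mol too low. For the two sides set against each other the calculation gives a 16.2 kcal/mol reaction energy in electronic energy at B3LYP-D3/TZVP in the gas phase (between the molecules of the two sides, each as the data set optimised it on its own). The forecaster's guess that the product would lie below the reactant did not hold at this level. For the back reaction the calculation gives a reverse barrier of 50.2 kcal/mol in electronic energy at B3LYP-D3/TZVP in the gas phase (above the product as the data set optimised it on its own).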